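`C/[C:1](c1c(F)c(F)c(F)c(F)c1F)=[S+:2]\[O-:7].C[C:4]#[C:5]Br>>C[C@@:1]1(c2c(F)c(F)c(F)c(F)c2F)[S:2][O:7][C:5](Br)=[C:4]1C`

`COC(OC)/[C:1](C)=[S+:2]/[O-:7].C[C:4]#[C:5]Br>>COC(OC)[C@:1]1(C)[S:2][O:7][C:5](Br)=[C:4]1C`

The pair shown is made of two reactions of a single class: from left to right as drawn, a 1,3-dipolar cycloaddition of a sulfine (a thiocarbonyl oxide) to an alkyne each time.

Same in both: the alkyne on the left-hand side, a triple bond C4-C5 with a methyl group on C4 and bromine on C5. Same too is the core of the sulfine beside it: C1 carries a methyl group and is double-bonded to S2, and S2 carries O7, with a formal plus on S2 and a formal minus on O7. The right-hand side is one molecule each time, with a ring of five atoms running C1, S2, O7, C5, C4 and back to C1. Two bonds form: C1-C4 joins the carbon end of the sulfine to the methyl-bearing alkyne carbon, and O7-C5 joins the oxygen to the bromine-bearing alkyne carbon. As drawn, no link between two atoms is gone. C1-S2 drops to a single bond. C4-C5, triple on the left-hand side, is a double bond in the ring. The formal charges on S2 and O7 are gone as well.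

The one change between the reactions is on C1. The pentafluorophenyl member has a pentafluorophenyl ring there; the dimethoxymethyl member has a dimethoxymethyl group, attached through the carbon that bears both methoxy oxygens. On each side of each reaction this group sits directly on C1, an atom whose bonds change: on the left-hand side at the carbon end of C1-S2, on the right-hand side on the ring carbon bonded to S2 and C4.

The structures of reactants and products were optimised once, in the gas phase, and both media use them; the four reaction energies are electronic energies, computed at B3LYP-D3(BJ)/def2-SVP; either member's reaction energy is a difference between the separate, relaxed molecules of the two sides: right-hand side less left-hand side; reaction energies are ranked with their signs, the more negative being the lower, and not ranked at 1.0 kcal/mol or less apart.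

In the gas phase the pentafluorophenyl member shows a reaction energy of -58.0 kcal/mol, the dimethoxymethyl member one of -63.7 kcal/mol; the dimethoxymethyl member's reaction energy is the lower of the two, by 5.7 kcal/mol.

The pentafluorophenyl member's reaction energy in a conductor-like polarizable continuum model of toluene amounts to -56.3 kcal/mol, the dimethoxymethyl member's to -61.1 kcal/mol: a difference of 4.8 kcal/mol, and the dimethoxymethyl member lies lower.

On paper, the dimethoxymethyl member's reaction forwards and the pentafluorophenyl member's backwards add up to an exchange, whose energy is the dimethoxymethyl member's reaction energy less the pentafluorophenyl member's.

The step from the gas phase to the conductor-like model of toluene changes the reaction energy of the pentafluorophenyl member by +1.7 kcal/mol and that of the dimethoxymethyl member by +2.6 kcal/mol; with its sign, the difference is -5.7 kcal/mol before and -4.8 kcal/mol after the change, 0.9 kcal/mol apart.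

For 566 pairs from 461 reactions of the class, signs aside, the median is 2.5 kcal/mol for a reaction energy's shift and 0.3 kcal/mol for a difference's change, and 0.5 kcal/mol bounds the change in eight pairs out of ten; a lower member can be named in the gas phase in 435 pairs: in the conductor-like model of toluene the same member is lower in 422, the other in none, and the call is too close in 13; that count includes this pair.

For a pair of the class that was not counted, the difference in the gas phase is kept as the estimate in the conductor-like model of toluene, with 0.5 kcal/mol either way covering eight cases out of ten; the lower member stays the lower in 422 of 435 pairs that can be ranked; the 0.3 kcal/mol of a difference compares with 2.5 kcal/mol for a reaction energy on its own: at least double; agreement between the two settings is counted; the accuracy of the continuum model is a separate matter.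

Held against that rule, this pair's difference changes by 0.9 kcal/mol, outside the rule's 0.5 kcal/mol; in the gas phase as in the conductor-like model of toluene, the lower reaction energy belongs to the dimethoxymethyl member.

How often such an estimate holds was counted on some computed cases of the class; for further cases it may hold less often.

The def2-SVP basis is too small for the bonds of oxidised sulfur. With the geometries unchanged, a better level, ωB97M-V/def2-TZVP, gives gas-phase reaction energies of -49.4 kcal/mol for the pentafluorophenyl member and -53.2 kcal/mol for the dimethoxymethyl member.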